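On seeing `[H]/N=C\C[C:7](C)=[N+:6]=[CH-:2]`, the forecaster thought of a three-atom dipole whose two carbon ends would bond to each other. The forecaster pictured the closure as a swing of C7 and C2 toward each other, with bending at N6 expected alongside it. It reasoned that C7 would go from a planar centre to a four-bonded ring carbon. The forecaster assumed that the reactant would be rich in energy, and it reasoned that conversion of a charged dipole into a neutral closed-shell molecule should release energy. The forecaster concluded that the barrier should therefore be small. The forecaster judged that the methyl group and the side chain on C7 would steady the positive end of the dipole only slightly, and it thought that the imine of the side chain would take no part. In the forecaster's view the main cost should be the bending at N6 and the change of shape at C7. For the forming bond, the forecaster reasoned that its length at the transition state should lie between the nonbonded separation of the two carbons and the final ring bond. The forecaster argued that bending and pyramidalisation would be advanced while the bond was still long, so it judged that the transition state should be central.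

The drawn structures give the frame for the numbers. In the reactant, N6 carries the formal positive charge and C2 the formal negative charge, and N6 is bonded to both carbons. In the product `[H]/N=C\C[C:7]1(C)[CH:2]=[N:6]1`, C7, C2 and N6 make up a ring of three atoms, and neither formal charge remains. C7-C2 forms as the single new bond. C7-N6 drops to a single bond. At the saddle point the reacting atoms form a ring of three atoms.

For the geometry of that ring, the calculation gives C7-C2 at 2.00 Å at the transition state. On the electronic description: charges are IAO charges and bond orders are Wiberg bond orders in the IAO basis, at B3LYP-D3(BJ)/def2-SVP on the data set's geometries. The calculation finds a bond order of 0.45 for C7-C2 at the transition state and a bond order of 1.32 for C7-N6. On the share of the change: C7-C2 has made 23% of its change in bond order. The two carbon ends carry a charge of -0.16 e on C2 and a charge of 0.21 e on C7.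

The energies come next, under one convention: what follows is electronic energy at B3LYP-D3/TZVP in the gas phase wherever nothing else is named, with each barrier counted from the reactant as the data set optimised it on its own. The saddle point and the energies, at B3LYP-D3/TZVP, come from the RGD1 data set, which assigned the saddle point to this reaction with a trained classifier and reports no path followed from it at a DFT level; ours, on the data set's geometries, are the bond orders and charges, at B3LYP-D3(BJ)/def2-SVP. For the ring closure the calculation gives a barrier in electronic energy at B3LYP-D3/TZVP in the gas phase (above the reactant as the data set optimised it on its own) that comes to 43.5 kcal/mol. Between the two sides it gives a reaction energy of -3.5 kcal/mol in electronic energy at B3LYP-D3/TZVP in the gas phase (between the molecules of the two sides, each as the data set optimised it on its own). For the ring opening it gives a reverse barrier of 47.1 kcal/mol in electronic energy at B3LYP-D3/TZVP in the gas phase (above the product as the data set optimised it on its own).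

On the height of the barrier: the blind forecast of 12.0 kcal/mol for the barrier in electronic energy at B3LYP-D3/TZVP in the gas phase (above the reactant as the data set optimised it on its own) was 31.5 kcal/mol too low. On the length of the forming bond: the blind forecast of 1.95 Å for C7-C2 at the transition state was 0.05 Å too short, which counts as a hit. On the character of the saddle point: the blind forecast that the transition state would be central does not hold: the transition state is early.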